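Student: How high is the barrier of this step, and how far does the answer depend on the level that is named with it?

Tutor: Let us begin with the molecules as drawn. In `C/[CH:7]=[CH:1]\N` the double bond C1-C7 carries an amino group on C1 and a methyl group on C7. In `C#[C:6][C:3](C)=O` the carbonyl carbon C3 bears a methyl group and the carbonyl oxygen, and it is joined to C6, the inner carbon of a terminal alkyne. The product is `C#[C:6][C@@H:1](N)[C@@H:7](C)[C:3](C)=O`. There C6 stands on C1, beside the amino group, and C3 stands on C7, beside the methyl group. Reading the change bond by bond: C3-C6 breaks, C6-C1 forms, C3-C7 forms, and C1-C7 drops to a single bond. The alkynyl group and the acetyl group have been parted and placed on the two carbons of the former double bond. At the saddle point the reacting atoms C1, C7, C3 and C6 form a ring of four atoms.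

Before any energy, the convention: barriers are counted from the separated molecules; unless something else is named they are given in electronic energy, in the gas phase, at B3LYP-D3(BJ)/def2-SVP. That is also the level at which the saddle point and the minima on both sides were optimised; the other levels are single points on those structures.

What does leaving out the dispersion correction do to the barrier? By the computed energies, in electronic energy in the gas phase, the change from B3LYP-D3(BJ)/def2-SVP to B3LYP/def2-SVP//B3LYP-D3(BJ)/def2-SVP raises the barrier, counted from the separated molecules, by 7.6 kcal/mol. And what does the remaining level do? Here, in electronic energy in the gas phase, the change from B3LYP-D3(BJ)/def2-SVP to M06-2X/def2-TZVP//B3LYP-D3(BJ)/def2-SVP raises the barrier, counted from the separated molecules, by 1.2 kcal/mol.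

Now the barriers themselves, which a careful reader always quotes along with the level. For this step, the barrier in electronic energy above the separated molecules in the gas phase, always with the saddle point and the minima on both sides as optimised at B3LYP-D3(BJ)/def2-SVP, comes to 41.2 kcal/mol at B3LYP-D3(BJ)/def2-SVP, 48.7 kcal/mol at B3LYP/def2-SVP and 42.3 kcal/mol at M06-2X/def2-TZVP.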